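`c1cc(c(cc1N1C[C@H](CO)OC1=O)F)-c1[c:1]c(c(cc1)[N+](=O)[O-])OC[CH:6]=[CH2:3]`

How far apart do C1 and C6 stand at the saddle point? I write the reaction down: `c1cc(c(cc1N1C[C@H](CO)OC1=O)F)-c1[c:1]c(c(cc1)[N+](=O)[O-])OC[CH:6]=[CH2:3]>>C1[C@@H](OC(N1c1cc(F)c(cc1)-c1ccc([N+](=O)[O-])c2[c:1]1[C@H:6]([CH2:3])CO2)=O)CO`. As drawn, the step is a five-membered ring closure by an aryl radical onto an allyl group.

I read the left side. C1 is a ring carbon with an unpaired electron and no hydrogen. One neighbour of C1 carries the ether oxygen. The other neighbour carries a second aryl ring, which bears a fluorine. A nitro group sits on the ring carbon next to the oxygen-bearing carbon. The oxygen holds a methylene group, and that methylene holds C6. C6 is double-bonded to C3, the terminal carbon.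

Now the right side. One bond forms: C6-C1. C3-C6 falls to a single bond. In the product, C3 is a methylene carbon with the unpaired electron. The oxygen and its methylene group belong to the new ring.

I have four questions. How long is the new bond at the transition state? How much has the double bond stretched there? How high is the barrier? Where does the energy of the product stand? I take them one at a time.

I look at the two bonds. The computed structure has a C6-C1 distance of 2.34 Å at the transition state and a C3-C6 distance of 1.34 Å at the transition state. I set a C3-C6 distance of 1.32 Å at the reactant end beside that. On the other side of the step I note C6-C1 of length 1.52 Å at the product end and a C3-C6 distance of 1.48 Å at the product end of the path.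

Now I need energies. Behind coordinates and energies stands a neural network potential named OrbMol v2. For everything below, barriers count from the minimum at the start of the path, as gas-phase electronic energy. How high is the climb? The calculation returns a 3.2 kcal/mol barrier. For the step as a whole I write down a reaction energy of -35.2 kcal/mol, from one end of the path to the other. One initial conformer underlies the barrier. The potential was built to copy ωB97M-V in def2-TZVPD.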